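Notes to self on the double hydrogen shift in `C[C:3](=[O:6])C(=O)N[CH:1](N)[OH:8]`. Start with the ring in which the bonds change, because everything else hangs on it. The reacting atoms are C1, H1, C3, O6, H8 and O8, and at the transition state they close a ring of six atoms. With labels the reaction is `C[C:3](C(=O)N[CH:1](N)[OH:8])=[O:6]>>C[CH:3](C(=O)N[C:1](N)=[O:8])[OH:6]`.

What the drawings say. In the reactant `C[C:3](C(=O)N[CH:1](N)[OH:8])=[O:6]`, C1 carries an amino group, the amide nitrogen, the hydrogen H1 and the hydroxyl oxygen O8, which holds H8. C3 is the ketone carbon: it bears a methyl group, the amide carbonyl carbon and the doubly bonded O6. In the product `C[CH:3](C(=O)N[C:1](N)=[O:8])[OH:6]` the roles are swapped. C3 now has the former H1 and a hydroxyl group made of O6 and the former H8, and C1 is a carbonyl carbon.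

Bond by bond: C3-H1 forms. O6-H8 forms. C1-H1 breaks. O8-H8 breaks. C1-O8 rises to a double bond. C3-O6 drops to a single bond. Two hydrogens move across the ring, one from carbon to carbon, the other from oxygen to oxygen.

Questions to carry along the path. Where do the atoms stand at the start of the stretch in which the bonds change? Where on that stretch does the transition state lie? Do the four bonds to hydrogen change in one go or in separate stages? How high is the barrier?

Two conventions for everything below. For the energies, the level is B3LYP-D3(BJ)/def2-SVP in the gas phase and the energies are given in electronic energy, unless something else is named; a barrier is counted from the minimum at the reactant end of the path. For the bonds, by bond order is meant the Wiberg bond order in the IAO basis.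

Begin at the reactant end and look at the two hydrogens, each still on its original atom, and at the gaps they have to cross toward C3 and O6. In the calculation, 1% into the stretch of the path in which the bonds change, the electronic energy at B3LYP-D3(BJ)/def2-SVP in the gas phase stands at 12.2 kcal/mol above the minimum at the reactant end of the path; C3-H1 is 1.97 Å long (bond order 0.04), O6-H8 is 1.70 Å long (0.10), C1-H1 is 1.12 Å long (0.87), O8-H8 is 0.98 Å long (0.76).

Next, the top of the path. As for its place, the transition state comes at 56% of the stretch of the path in which the bonds change. Judged by how far the bond changes have come, the transition state is central. For the carbon-bound hydrogen, at the transition state, C1-H1 and C3-H1 are about equally far along. For the oxygen-bound hydrogen, at the transition state, O6-H8 and O8-H8 are about equally far along. On the question of stages, along the path the bonds change in one stage.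

Now the height. The saddle point corresponds to a 33.1 kcal/mol barrier in electronic energy above the minimum at the reactant end of the path at B3LYP-D3(BJ)/def2-SVP in the gas phase. A single-point energy on the same geometry yields a 38.5 kcal/mol barrier in electronic energy above the minimum at the reactant end of the path at ωB97M-V/def2-TZVP//B3LYP-D3(BJ)/def2-SVP in the gas phase.

Finally the product end. Look at the same four distances again, now with the former H1 on C3 and the former H8 on O6, and at what remains of the contacts back to C1 and O8. Here 97% into the stretch of the path in which the bonds change, the electronic energy at B3LYP-D3(BJ)/def2-SVP in the gas phase stands at 2.2 kcal/mol above the minimum at the reactant end of the path; C3-H1 is 1.10 Å long (bond order 0.88), O6-H8 is 0.98 Å long (0.73), C1-H1 is 1.94 Å long (0.04), O8-H8 is 1.57 Å long (0.13).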